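The forecaster saw the structures and the bonds that change, and it saw no number from any calculation. We put the same step on the board: `c1ccc(c(c1)F)CCc1cc([c:6]([O-:5])c(c1)OC)OC.[Br:3][CH2:8]C=C>>c1(cc(OC)[c:6](c(c1)OC)[O:5][CH2:8]C=C)CCc1ccccc1F.[Br-:3]`. What happens here is a displacement of halide from an alkyl halide by an aryloxide. The substrate carries its formal negative charge on O5, and O5 sits on the ring carbon C6, between two ring carbons that bear methoxy groups. The allyl bromide has Br3 on its methylene carbon C8, and C8 is joined to a vinyl group. On the right of the arrow O5-C8 forms and C8-Br3 breaks.

What can one reason from those drawings alone? The forecaster thought that charge spread into the ring would weaken the oxygen as a nucleophile. It reasoned that the oxygen would remain a moderately strong nucleophile. The forecaster thought that the two methoxy groups would both donate and withdraw electrons. It reasoned that the remote arylethyl group would have almost no effect. The forecaster expected the vinyl pi system to overlap the partly formed and partly broken bonds at C8 and to lower the barrier. Bromide should be a good leaving group. The forecaster argued that a strong ether bond would replace a weak carbon-bromine bond. It reasoned that the oxygen anion would be a stronger base than bromide. The forecaster concluded that the reaction should be clearly exothermic. It assumed that entropy would add only slightly to the electronic barrier at the tighter transition state. The forecaster pictured C8-Br3 stretched at the transition state and O5-C8 beyond its final length. It guessed a barrier and a length for each of these two bonds.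

Now we turn to the calculation. Energies and geometries were computed with the neural network potential OrbMol v2. Before any energy goes on the board, barriers count from the two partners' complex, in gas-phase free energy (1 atm, 298 K, low modes treated after Grimme), except where stated.

How high is the climb? The computation shows a barrier of 10.0 kcal/mol. The blind guess of 10.0 kcal/mol for the barrier is exactly the calculated value. The barrier is that of one starting conformer.

For the bonds around O5 and C8, GFN2-xTB yielded charges and Wiberg bond orders. On the board go an O5-C8 bond order of 0.25 at the saddle point, a C8-Br3 bond order of 0.49 and a C6-O5 bond order of 1.34. Looking along the three reacting atoms, we find O5-C8-Br3 at 167° at the transition state. And the charge on each partner? The substrate has given up charge at the transition state, and the allyl bromide has taken up charge at the saddle point.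

Now C8-Br3. The reactant has C8-Br3 measuring 1.98 Å at the path's reactant end, and the saddle point has C8-Br3 measuring 2.40 Å at the saddle. The guess of 2.33 Å for C8-Br3 is 0.07 Å shorter than the calculated value.

The other bond is O5-C8. The product has O5-C8 of length 1.45 Å at the end of the path, and the saddle point has O5-C8 at 2.13 Å at the transition state. The forecast of 2.02 Å for O5-C8 is 0.11 Å shorter than the calculated value. The potential mimics ωB97M-V/def2-TZVPD.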